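The bonds to be made and broken are read off the reaction `C[C:7](=O)[O:6]/[C:4](C)=[N:8]/c1ccncc1>>C[C:7](=O)[N:8](c1ccncc1)[C:4](C)=[O:6]`. N8-C7 forms. O6-C7 breaks. The step drawn here, read from left to right, is a Mumm rearrangement.

The reactant `C[C:7](=O)[O:6]/[C:4](C)=[N:8]/c1ccncc1` is a single neutral open-chain molecule, and its only ring is a pyridine. The bridging oxygen, O6, is bonded to two carbons. One of them is C7, the carbonyl carbon of an acetyl group, which carries a methyl group and its own doubly bonded oxygen. The other is C4, which carries a second methyl group and is doubly bonded to N8. N8 holds one further substituent, the six-membered pyridine ring, joined through the ring carbon opposite the ring nitrogen. O6 and N8 are both attached to C4, so the acetyl group passes from one neighbour of C4 to the other, from O6 to N8. No second molecule takes part, and the two structures are isomers.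

Four bonds among the reacting atoms change. One forms and one breaks, as named at the outset, and the two bonds at C4 change their order: C4-O6 rises to a double bond and C4-N8 drops to a single bond. The methyl groups, the oxygen of the acetyl group and the pyridine ring keep the bonds they have.

The product `C[C:7](=O)[N:8]([C:4](C)=[O:6])c1ccncc1` is an imide: N8 now bears three carbons, namely C7, C4 and the pyridine ring carbon, and O6 is a carbonyl oxygen on C4.

The geometries come from B3LYP-D3(BJ)/def2-SVP; the barriers, electronic energies in the gas phase, count from the reactant at its lowest located minimum. Between B3LYP-D3(BJ)/def2-SVP and B3LYP-D3(BJ)/def2-TZVP this step's barrier moves by +0.2 kcal/mol: from 18.1 kcal/mol to 18.3 kcal/mol. In its class, 52 steps computed alike, the same change comes to 0.0 kcal/mol in the median and to between -0.5 kcal/mol and +0.5 kcal/mol in eight of ten: this step lies inside that span. A small median move, 0.0 kcal/mol: what counts on a next step of this class computed alike is the allowance, 0.5 kcal/mol around the barrier at B3LYP-D3(BJ)/def2-SVP with the median added: it held in eight of ten or more of these steps. This step's own sum, 18.1 kcal/mol, misses its barrier at B3LYP-D3(BJ)/def2-TZVP by 0.2 kcal/mol: within the allowance; with nothing added the two barriers lie 0.2 kcal/mol apart; this step is one of the 52 steps counted.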